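Which bonds have to be made and broken in `C/[CH:7]=[CH:5]/[CH2:8][CH2:2]/[CH:4]=[CH:1]/CO>>C[C@H:7]([CH:5]=[CH2:8])[C@@H:1](CO)[CH:4]=[CH2:2]`, and how far does this step's barrier depend on the kind of calculation?

C7-C1 has to be made and C8-C2 has to be broken. The step drawn here, read from left to right, is a Cope rearrangement.

The reactant is an open chain of eight carbons with two carbon-carbon double bonds and a primary alcohol at one end. Read it from the methyl end. The methyl group stands on C7, C7 is double-bonded to C5, and C5 is joined to the methylene carbon C8. C8 is bonded to a second methylene carbon, C2, which is joined to C4, and C4 is double-bonded to C1. C1 carries the hydroxymethyl group, which holds the alcohol. Both double bonds are drawn trans. The two substituents of the chain therefore stand on C7 and C1, and the bond C8-C2 joins two carbons that bear hydrogens and nothing else.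

In the same step, C5-C8 rises to a double bond, C2-C4 rises to a double bond, C7-C5 drops to a single bond and C4-C1 drops to a single bond. At the saddle point, the reacting atoms C7, C5, C8, C2, C4 and C1 form a ring of six atoms, in a boat shape.

The new bond in the product joins two stereocentres. C7 now bears the methyl group, a hydrogen and a vinyl group made of C5 and C8, while C1 bears the hydroxymethyl group, a hydrogen and a vinyl group made of C4 and C2.

Geometries from B3LYP-D3(BJ)/def2-SVP; on them electronic energies in the gas phase, barriers from the reactant at its lowest located minimum. This step's barrier reads 47.0 kcal/mol at B3LYP/def2-SVP and 42.2 kcal/mol at B3LYP-D3(BJ)/def2-SVP, a move by -4.8 kcal/mol. In its class, 506 steps computed alike, the same change comes to -2.6 kcal/mol in the median and to between -5.0 kcal/mol and -1.6 kcal/mol in eight of ten: this step lies inside that span. The barrier at B3LYP/def2-SVP with the class's median added came within 2.4 kcal/mol of the barrier at B3LYP-D3(BJ)/def2-SVP in eight of ten or more of these steps: allow for as much on a next step of the class. This step's own sum, 44.4 kcal/mol, misses its barrier at B3LYP-D3(BJ)/def2-SVP by 2.2 kcal/mol: within the allowance.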